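Let us start with what the forecaster could see and what stayed hidden. On the board stood the two drawn molecules, the product, the list of bonds that change, the level and the medium. No number of the calculation was on view. We draw the same thing again: `C/[N+:2]([CH2-:7])=[CH:4]/C#N.COC[CH:5]=[CH2:6]>>COC[C@H:5]1[CH2:7][N:2](C)[C@@H:4](C#N)[CH2:6]1`. To fix the names, partner A is `[CH2-:7]/[N+:2](C)=[CH:4]\C#N`, which bears N2, C4 and C7, and partner B is `[CH2:6]=[CH:5]COC`, which bears C5 and C6. In partner A the nitrogen N2 bears a methyl group and a formal positive charge, C7 is a methylene end with a formal negative charge, and C4 bears the cyano group. In partner B the carbon C5 bears the methoxymethyl group, and C6 is a plain methylene end. The bonds C4-C6 and C7-C5 form, and the product `COC[C@@H]1C[C@H](C#N)N(C)C1` is a five-membered ring with one nitrogen in it.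

Now the reasoning from the structures alone. The forecaster reasoned that the filled frontier orbital of the first molecule would work on the empty one of the alkene. It thought that the alkene had no strong acceptor group to help, so the barrier should lie in the middle range for additions of this kind. On the lengths, the forecaster argued that C7 would be the keener end, but that C5 should be the less open carbon of the alkene. It reasoned that C6 could be reached freely by C4. The forecaster concluded that C4-C6 would be the shorter of the two new bonds, and that C7-C5 would be the longer one. It judged that both lengths should be ordinary ones, so the transition state was expected to be central.

We turn to the optimised saddle point, which has the exo shape and a single imaginary frequency of 338i cm-1. We take the new bonds one at a time. At the cyano-bearing end we find C4-C6 measuring 2.49 Å at the transition state. For that distance, the forecast of 2.25 Å for C4-C6 is 0.24 Å shorter than the calculated value. At the methylene end of partner A the geometry has C7-C5 measuring 2.31 Å. The forecast of 2.40 Å for C7-C5 is 0.09 Å longer than the calculated value and counts as a hit. But the forecast that C4-C6 would be the shorter of the two new bonds does not hold: C7-C5 is the shorter one.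

Next we ask how high the saddle point lies. A word on conventions as we write down energies: unless something else is named, an energy here is an electronic energy at B3LYP-D3(BJ)/def2-TZVP on geometries from B3LYP-D3(BJ)/def2-SVP in the gas phase, and a barrier is counted from the complex of the two partners. Bending each molecule into the form it has at the saddle point has its price, and the electronic distortion energy of partner A at B3LYP-D3(BJ)/def2-SVP in the gas phase, 9.0 kcal/mol, is larger than that of partner B, 6.5 kcal/mol. Counted from the complex, and going through the functionals on the same geometries, the barrier in electronic energy above the complex of the two partners in the gas phase, always with the saddle point and the minima on both sides as optimised at B3LYP-D3(BJ)/def2-SVP, comes to 7.2 kcal/mol at B3LYP-D3(BJ)/def2-SVP, 5.6 kcal/mol at PBE0-D3(BJ)/def2-TZVP, 7.8 kcal/mol at ωB97M-V/def2-TZVP, 9.4 kcal/mol at ωB97X-D/def2-TZVP and 8.1 kcal/mol at B3LYP-D3(BJ)/def2-TZVP. On the height, then, the blind forecast of 18.0 kcal/mol for the barrier in electronic energy above the complex of the two partners at B3LYP-D3(BJ)/def2-TZVP//B3LYP-D3(BJ)/def2-SVP in the gas phase lies 9.9 kcal/mol over the calculated value. The other side of the path comes with a reaction energy of -41.6 kcal/mol in electronic energy between the minima at the two ends of the path at B3LYP-D3(BJ)/def2-TZVP//B3LYP-D3(BJ)/def2-SVP in the gas phase.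

What remains is where on the path the saddle point stands, and for that we look at bond orders. One more convention: by bond order is meant the Wiberg bond order in the IAO basis, by charge the IAO charge, at B3LYP-D3(BJ)/def2-SVP. The two new contacts appear as C4-C6 with a bond order of 0.25 at the transition state and C7-C5 with a bond order of 0.31. The old alkene bond shows up as C6-C5 with a bond order of 1.62. Set against the product values, on average the two forming bonds stand at 28% of their change in bond order. As to the place of the saddle point along the way, the blind forecast that the transition state would be central does not hold: the saddle point is early. On the same geometries the more reliable ωB97M-V/def2-TZVP puts this step's reaction energy about 13 kcal/mol lower than B3LYP-D3(BJ)/def2-TZVP does, which would make it about -55 kcal/mol.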